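I start with what is drawn. The diene is `CO[C:7]([CH:3]=[CH2:9])=[CH2:5]`. A methoxy group sits on C7, an inner carbon of the four-carbon unit; C5 and C9 are the two methylene ends. The other molecule is `CN(C)C(=O)[CH:2]=[CH2:8]`. Its dimethylamide group hangs on C2, and C8 is a bare methylene end. The product is `CO[C:7]1=[CH:3][CH2:9][C@H:2](C(=O)N(C)C)[CH2:8][CH2:5]1`, a six-membered ring. I commit to the bookkeeping. C9-C2 forms. C5-C8 forms. C3-C7 rises to a double bond. C9-C3, C7-C5 and C2-C8 each drop to a single bond. At the saddle point the reacting atoms form a ring of six atoms, in the exo shape, with the amide carbonyl s-cis to the C2-C8 double bond.

How high is the climb? The forecaster reasoned that the methoxy group pushes electron density toward the diene's end, and that the amide carbonyl makes the alkene's free end electrophilic. It thought the tertiary amide a weaker acceptor than an ester or an aldehyde, so the barrier should be neither low nor extreme. The exo shape with the amide carbonyl s-cis was expected to cost something extra. For the reaction energy, the forecaster argued that two pi bonds are traded for two sigma bonds, that this should release energy, and that lost conjugation would take some of it back.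

Now I need a convention: barriers are counted from the separated molecules; unless something else is named they are given in electronic energy, in the gas phase, at ωB97M-V/def2-TZVP//B3LYP-D3(BJ)/def2-SVP. For this saddle point I get a barrier in electronic energy above the separated molecules at ωB97M-V/def2-TZVP//B3LYP-D3(BJ)/def2-SVP in the gas phase that comes to 17.8 kcal/mol. On the climb, the blind forecast of 22.0 kcal/mol for the barrier in electronic energy above the separated molecules at ωB97M-V/def2-TZVP//B3LYP-D3(BJ)/def2-SVP in the gas phase lies 4.2 kcal/mol over the calculated value. The product side comes out with a reaction energy of -47.8 kcal/mol in electronic energy between the separate, relaxed molecules of the two sides at ωB97M-V/def2-TZVP//B3LYP-D3(BJ)/def2-SVP in the gas phase. The blind forecast of -38.0 kcal/mol for the reaction energy in electronic energy between the separate, relaxed molecules of the two sides at ωB97M-V/def2-TZVP//B3LYP-D3(BJ)/def2-SVP in the gas phase lies 9.8 kcal/mol over the calculated value.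

Next I change the kind of energy, one step at a time. With vibrations at rest counted in, going from electronic energy to electronic energy with zero-point energy at B3LYP-D3(BJ)/def2-SVP in the gas phase raises the barrier, counted from the separated molecules, by 1.6 kcal/mol. For the thermal step, going from electronic energy to enthalpy at B3LYP-D3(BJ)/def2-SVP in the gas phase moves the barrier, counted from the separated molecules, by 0.9 kcal/mol, which counts as about the same. The free energy of activation is the free-energy difference between the saddle point and the starting molecules, with thermal and entropic terms included at a chosen standard state. In its plainest form, going from electronic energy to free energy (harmonic, 1 atm) at B3LYP-D3(BJ)/def2-SVP in the gas phase raises the barrier, counted from the separated molecules, by 15.1 kcal/mol. That leaves me with a barrier in free energy (harmonic, 1 atm) above the separated molecules at ωB97M-V/def2-TZVP//B3LYP-D3(BJ)/def2-SVP in the gas phase that comes to 32.9 kcal/mol.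

Then the level, with the geometries fixed: keeping the structures of the saddle point and of the minima on both sides as B3LYP-D3(BJ)/def2-SVP gave them, the barrier in electronic energy above the separated molecules in the gas phase is 10.6 kcal/mol at B3LYP-D3(BJ)/def2-SVP, 16.8 kcal/mol at M06-2X/def2-TZVP, 10.9 kcal/mol at PBE0-D3(BJ)/def2-TZVP, 17.7 kcal/mol at ωB97X-D/def2-TZVP and 17.8 kcal/mol at ωB97M-V/def2-TZVP. Against the geometry's own level, going from B3LYP-D3(BJ)/def2-SVP to ωB97X-D/def2-TZVP//B3LYP-D3(BJ)/def2-SVP, in electronic energy in the gas phase, raises the barrier, counted from the separated molecules, by 7.1 kcal/mol.

Back to the free energy for its final form, which is a barrier in free energy (low modes after Grimme, 1 M) above the separated molecules at ωB97M-V/def2-TZVP//B3LYP-D3(BJ)/def2-SVP in the gas phase that comes to 31.6 kcal/mol.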